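How far along its path does the saddle point of this step lie, and where does that place it among steps of its kind?

Let us begin at the reactant end of the path, before any bond has started to change, and take the step as drawn: `[CH3:7][OH:9].FC(F)(F)[C:2](c1ccccc1Cl)=[O:8]>>[CH2:7]=[O:9].FC(F)(F)[C@H:2](c1ccccc1Cl)[OH:8]`. The step drawn here, read from left to right, is an uncatalysed transfer of two hydrogens from an alcohol to a carbonyl group.

At this end two neutral molecules stand as a pair. The alcohol is methanol, `[CH3:7][OH:9]`: one carbon, C7, carrying three hydrogens, and one oxygen, O9, carrying one hydrogen. Two of these four hydrogens move: H7 on C7 and H9 on O9. The other two stay on C7 and become the methylene end of the product.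

The second molecule is the ketone `[O:8]=[C:2](c1ccccc1Cl)C(F)(F)F`. Its carbonyl carbon, C2, is doubly bonded to O8 and bears two groups besides: a trifluoromethyl group and a benzene ring. That ring carries a chlorine atom in the ortho position, on the ring carbon next to the one joined to C2. C7, by contrast, bears nothing but its hydrogens and O9.

Now the bonds, one hydrogen at a time. H7 leaves C7 and arrives at C2: the H7-C7 bond breaks and the H7-C2 bond forms. H9 leaves O9 and arrives at O8: the O9-H9 bond breaks and the H9-O8 bond forms. That makes two bonds that form and two that break, all in the same step. Two further bonds change their order and stay in place: C7-O9 rises to a double bond, and C2-O8 drops to a single bond.

Look next at the product end. Methanol has become formaldehyde, `[CH2:7]=[O:9]`, with C7 doubly bonded to O9. The ketone has become the alcohol `[OH:8][C@@H:2](c1ccccc1Cl)C(F)(F)F`. Here C2 bears four different groups: the former H7, the hydroxyl group made of O8 and the former H9, the trifluoromethyl group and the chlorine-bearing ring. It is a stereocentre, drawn with one configuration.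

With both ends in view, the question can be put exactly: at the top of the path between them, how far have the four forming and breaking bonds come?

How far a bond has come means the share that it has made of its change in Wiberg bond order between the path's two ends; energies are electronic, at B3LYP-D3(BJ)/def2-SVP, in the gas phase, counted from the complex of the two partners. This step's barrier is 26.5 kcal/mol and its reaction energy -3.9 kcal/mol. The saddle point in numbers: H7-C2 1.34 Å (bond order 0.45), H9-O8 1.25 Å (bond order 0.38), H7-C7 1.34 Å (bond order 0.47) and O9-H9 1.14 Å (bond order 0.49). The 93 steps of its class, computed alike, have a median of 51% for how far the four forming and breaking bonds have come at the saddle point, and eight of ten lie between 48% and 53%; here it is 47% on the mean: this step lies at the lower edge of that span, within a point of its end. Up to a reaction energy of +5.8 kcal/mol, their median, these steps make up the less uphill half, with saddle points at a median of 50%; the other half at 52%: in this class the bonds have come less far at the saddle points of the less uphill steps; this step is of the less uphill half. Over 154 classes computed alike the classes' saddle points lie at a median of 26% in the most downhill third of the classes, by their median reaction energies (-108.0 kcal/mol to -35.0 kcal/mol), of 39% in the middle third and of 51% in the third at the uphill end (-10.0 kcal/mol to +38.3 kcal/mol); this step's class, at +5.8 kcal/mol, stands in the last third; for related steps textbooks know this direction, the more downhill the earlier the saddle point, as the Hammond postulate. On a next step of this step's class allow for 3 points to either side of the class's median: eight of ten or more of its steps lie within that; less far the less uphill that next step is.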